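The question is which bonds change in the step `C[Si](C)(C)O[C:8](=[CH2:2])[CH2:6][Se@:3](C)=[O:5]>>C[Si](C)(C)O[C:8]([CH2:2][O:5][Se:3]C)=[CH2:6]`, and how this step stands in its class. On the left, in `[CH2:2]=[C:8]([CH2:6][Se@:3](C)=[O:5])O[Si](C)(C)C`, C8 carries a trimethylsilyloxy group and is double-bonded to the methylene end C2; its remaining neighbour is C6, a methylene carbon bonded to Se3. Se3 bears a methyl group and the doubly bonded oxygen O5. On the right stands `[CH2:6]=[C:8]([CH2:2][O:5][Se:3]C)O[Si](C)(C)C`: here C8 is double-bonded to the methylene end C6, and C2 is a methylene carbon bonded to O5, which is bonded to Se3 and its methyl group. As drawn, from left to right, this step is a [2,3]-sigmatropic rearrangement of an allylic sulfoxide or selenoxide (the Mislow-Evans type). The new bond on the product side is C2-O5, which joins the oxygen to the carbon at the far end of the three-carbon unit from selenium. C6-Se3 is lost. C8-C6 rises to a double bond, C2-C8 drops to a single bond, and Se3-O5 drops to a single bond. The reacting atoms C2, C8, C6, Se3 and O5 form a ring of five atoms at the transition state. The silyloxy oxygen is attached to the middle carbon of the three-carbon unit, and the two end carbons bear hydrogens alone. The geometries come from B3LYP-D3(BJ)/def2-SVP and stay the same at both levels; the energies are electronic, in the gas phase; each reaction energy is taken between the reactant and the product, each at its lowest located minimum. From B3LYP-D3(BJ)/def2-SVP to ωB97M-V/def2-TZVP this step's reaction energy goes from -15.4 kcal/mol to -12.6 kcal/mol: a shift of +2.8 kcal/mol. Over 139 counted steps of this class, the median shift is +8.8 kcal/mol, with eight of ten between +2.1 kcal/mol and +10.7 kcal/mol; among those counted, this step lies inside that span. Given a further step of the class, the class's rule gives that step's reaction energy at ωB97M-V/def2-TZVP as the one at B3LYP-D3(BJ)/def2-SVP plus 8.8 kcal/mol, allowing 6.7 kcal/mol (how far that span reaches from its median); the margin is on the shift between the two levels alone, not on how accurate either level is. On this step: -15.4 kcal/mol plus 8.8 kcal/mol gives -6.6 kcal/mol, where ωB97M-V/def2-TZVP gives -12.6 kcal/mol, 6.0 kcal/mol away, inside the margin.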